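In `[H]/N=[CH:1]\[O:7][NH:8]O>>[H]/N=[CH:1]\[N@@H+:8](O)[O-:7]`, N8-C1 has to be made and C1-O7 has to be broken: what does the step do, atom by atom? A carbon-nitrogen bond forms and a carbon-oxygen bond breaks: this pattern the step shares with the other members of its class, steps that start from one molecule, all from two public data sets, all recomputed alike. In the steps of one class the same bonds change and the same ones share an atom; the members have at most 10 non-hydrogen atoms.

The reactant is one open chain of five non-hydrogen atoms. At one end stands a nitrogen that carries a hydrogen and is joined by a double bond to C1. C1 carries one hydrogen and a single bond to O7. O7 links C1 to N8, and N8 carries a hydrogen and a hydroxyl group, which ends the chain. No atom of the reactant carries a formal charge. O7 stands between the two atoms of the new bond, and at the saddle point C1, O7 and N8 form a ring of three atoms. In the product N8-C1 is the new bond and C1 bears N8 in place of O7. N8 now has four neighbours, C1, O7, the hydroxyl group and its hydrogen, and bears a formal positive charge. O7 is bound to N8 alone and bears a formal negative charge.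

Gas phase, electronic energies, barriers from the minimum at the reactant end of the path; the geometries come from B3LYP-D3(BJ)/def2-SVP. From M06-2X/def2-TZVP to ωB97M-V/def2-TZVP this step's barrier goes from 47.6 kcal/mol to 48.1 kcal/mol: by +0.5 kcal/mol. Eight of ten of the 120 steps of its class computed alike show a move between -3.1 kcal/mol and -0.2 kcal/mol, with a median of -2.3 kcal/mol: this step lies over the upper end of that span. In eight of ten or more of these steps the class's median, added to the barrier at M06-2X/def2-TZVP, gave the barrier at ωB97M-V/def2-TZVP to within 2.1 kcal/mol: on a next step of the class computed alike allow for that much. For this step the sum of 47.6 kcal/mol and the median is 45.3 kcal/mol; the barrier at ωB97M-V/def2-TZVP is 48.1 kcal/mol, 2.8 kcal/mol away, outside the allowance; without the median the distance is 0.5 kcal/mol; on this step the median added makes the miss larger, not smaller. This step is itself among the 120 steps counted.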